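`CO[C:4]1=[C:1](O[Si](C)(C)C)[CH2:6][C:9](=O)[O:7][CH2:5]1>>CO[C:4]([C:1](O[Si](C)(C)C)=[CH2:6])=[CH2:5].O=[C:9]=[O:7]`

`COC(=O)O[C:1]1=[C:4](OC)[CH2:5][O:7][C:9](=O)[CH2:6]1>>COC(=O)O[C:1]([C:4](OC)=[CH2:5])=[CH2:6].O=[C:9]=[O:7]`

Each of the two reactions drawn here, read from left to right, is a retro-hetero-Diels-Alder loss of carbon dioxide from a 3,6-dihydro-2-pyranone to a diene.

The single change between the two structures is the group on C1: a trimethylsiloxy group in the trimethylsiloxy member, a methoxycarbonyloxy group in the methoxycarbonyloxy member. Everything else is common to both reactants. Each is a six-membered cyclic ester with one carbon-carbon double bond in the ring. Going round the ring, C4 carries a methoxy group and is double-bonded to C1; C1 is joined to the methylene carbon C6, C6 to the carbonyl carbon C9, C9 to the ring oxygen O7, O7 to the methylene carbon C5, and C5 to C4. In both reactions two ring bonds break, C6-C9 and C5-O7. The C6-C1 bond rises to a double bond, the C4-C5 bond rises to a double bond, the C1-C4 bond drops to a single bond, and O7-C9 rises to a double bond. The changed group is attached through its oxygen to C1, an atom that keeps all its neighbours in the reaction and is bonded directly to C6, one end of the broken C6-C9 bond. The products are carbon dioxide, built from C9 and its two oxygens, and an open-chain diene carrying the methoxy group on C4 and the changed group on C1.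

Each structure is optimised at B3LYP-D3(BJ)/def2-SVP, and the harmonic frequencies are computed on it at the same level; a barrier means, for both members, the height above the reactant at its lowest located minimum; a gap is called only where it is larger than 1.0 kcal/mol; every barrier below is computed at B3LYP-D3(BJ)/def2-SVP in the gas phase; for the free energies every molecule counts as an ideal gas at 1 atm and 298.15 K. In electronic energy one finds a barrier of 30.8 kcal/mol for the trimethylsiloxy member and of 40.9 kcal/mol for the methoxycarbonyloxy member: the two lie 10.1 kcal/mol apart, and the trimethylsiloxy member has the lower barrier. In free energy the barrier is 29.8 kcal/mol for the trimethylsiloxy member and 38.6 kcal/mol for the methoxycarbonyloxy member; the trimethylsiloxy member's is the lower by 8.8 kcal/mol. The trimethylsiloxy member's barrier moves by -1.0 kcal/mol from electronic energy to free energy, the methoxycarbonyloxy member's by -2.3 kcal/mol: the gap (the methoxycarbonyloxy member's barrier less the trimethylsiloxy member's) goes from +10.1 kcal/mol to +8.8 kcal/mol and so moves by 1.3 kcal/mol. For the 387 pairs counted in this class, which 306 reactions make up, a single barrier moves by a median of 2.1 kcal/mol, the gap of a pair by a median of 0.5 kcal/mol, signs left aside; eight of ten gaps stay within 1.1 kcal/mol; where the gap is called in electronic energy, in 267 pairs, the order holds in free energy in 242, turns in 1 and is too close to call in 24; the count takes in this pair too. With a further pair of the class in view, the estimate of the gap in free energy is the gap in electronic energy, to within 1.1 kcal/mol in eight cases of ten; against a gap's 0.5 kcal/mol, a barrier's own median move is 2.1 kcal/mol: twice as much or more; these numbers leave aside how near the harmonic treatment comes to the truth. With 1.3 kcal/mol, the move of this pair's gap lies beyond the allowance of 1.1 kcal/mol; the order of the two holds, with the trimethylsiloxy member the lower in electronic energy as in free energy.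

How often such an estimate holds was counted on some computed cases of the class; for further cases it may hold less often.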